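`Fc1cccc(F)[c:4]1[NH:2][C:5]([C@H:3]1Cc2c(C(c3ccccc3)=N1)cc(OC)c(c2)OC1CCCC1)=[O:6]`

A: The part that moves is the C5-N2 bond, between the carbonyl carbon and the nitrogen bearing the fluorinated ring. Here is the whole molecule: `Fc1cccc(F)[c:4]1[NH:2][C:5]([C@H:3]1Cc2c(C(c3ccccc3)=N1)cc(OC)c(c2)OC1CCCC1)=[O:6]`

B: What happens here is a turn around the bond from carbon to nitrogen of an N-aryl amide.

A: Where do the energies and geometries come from?

B: Structures and energies stem from OrbMol v2 (a neural network potential).

A: Before those results, a forecast was made from the drawing and the motion alone.

B: The forecaster read the start as the ordinary amide arrangement, with C4 on the side of O6 and H2 pointing toward ring carbon C3, where it could touch the imine nitrogen in a weak five-membered contact and perhaps feel the ortho fluorines, a small stabilisation that rotation would lose. Rotation, the forecaster reasoned, would break the overlap of the nitrogen lone pair with the carbonyl, and that was taken as the main cost, set by a plain secondary amide in the gas phase. An aryl group on nitrogen would normally cut that cost by drawing the lone pair into its ring, but the ortho fluorines were judged to twist the ring out of the amide plane and weaken this competition. Their electron withdrawal was also thought to make the nitrogen a poorer donor and to loosen the double-bond character of the starting amide somewhat. At the saddle, the forecaster pictured the nitrogen pyramidalizing and its lone pair relaxing toward the electron-poor ring, with the substituted C3 crowding the aryl group and steering the path to the saddle that kept the aryl away. Weighing these, the forecaster committed to a barrier trimmed a little from the plain amide cost and an axis stretched almost to a single bond at a pyramidal nitrogen.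

A: What did the calculation find for the energy?

B: Energies are gas-phase electronic energy, measured from the first minimum. The path has an 11.7 kcal/mol barrier. The path was followed from a single starting conformer.

A: Set that beside the forecast.

B: The guess for the barrier, 17.5 kcal/mol, lay 5.8 kcal/mol too high. End minus start is 0.7 kcal/mol, too little to call one the lower.

A: What does the axis do along the path?

B: At the start C5-N2 is 1.38 Å, at the saddle point 1.46 Å, at the end 1.38 Å. The guess for the axis at the transition state, 1.44 Å, turned out 0.02 Å too short.

A: And the groups on either end of it?

B: C4 and H2 trade places: C4 is on the side of O6 at the start, H2 at the end. At the start the torsion O6-C5-N2-H2 is about 165°, at the transition state 53°, at the end about 5°. At the start the torsion angle O6-C5-N2-C4 is about 15°, at the transition state -72°, at the end about -175°. At the transition state C4 and H2 straddle the carbonyl plane and lean toward O6.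

A: What happens at the nitrogen and around the carbonyl carbon?

B: At the start the total of the bond angles around N2 is 355°, at the transition state about 335°, at the end 360°. At the start C5-O6 is 1.20 Å, at the saddle point 1.19 Å, at the end 1.21 Å. C5-C3 reads 1.52 Å at the saddle point, against 1.54 Å at the start and 1.53 Å at the end. A turn about N2-C4 comes with the motion.

A: What reference stands behind these energies?

B: The potential was built to copy ωB97M-V/def2-TZVPD.

A: Is there another route for this bond?

B: Only one of the two ways over the top was computed.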